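Two bonds have to be made in `[Cl:5][C:3][Cl:6].Cc1ccc(C(C)(C)[C:2]#[CH:1])cc1>>Cc1ccc(C(C)(C)[C:2]2=[CH:1][C@:3]2([Cl:5])[Cl:6])cc1`: C3-C1 and C3-C2. None has to be broken outright, and C1-C2 drops to a double bond.

What does each partner bring? The left partner is dichlorocarbene, in which C3 carries Cl5 and Cl6 and nothing else: two bonds, no formal charge. The right partner is a terminal alkyne, with its triple bond between C1 and C2.

Which atom of the alkyne bears what? C1 is the terminal carbon and holds the one hydrogen. C2 is joined to a quaternary carbon that carries two methyl groups and a phenyl ring, and that ring has a methyl group of its own in the para position.

What does the product look like? It is a cyclopropene: a three-membered ring with one double bond. C3 is the ring atom with four bonds, two to chlorine and two to carbon. C1 and C2 are the ends of the ring double bond, C1 still with its hydrogen and C2 still with its substituent.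

What stays as it was in the drawing? The phenyl ring, its methyl group, the quaternary carbon and that carbon's two methyl groups are drawn alike on both sides of the arrow. Cl5 and Cl6 stand on C3 on both sides as well.

Is there a stereocentre to settle? C3 carries two identical chlorines, so the product has none.

How high is the barrier to closing this ring?

Each number in a solvent rests on single points at the gas-phase geometries, in electronic energy at B3LYP-D3(BJ)/def2-SVP, and is set against the gas phase; the barrier is counted from the complex of the two partners; up to 0.5 kcal/mol counts as about the same. The calculation gives this step a barrier of 3.5 kcal/mol in the gas phase.

Acetonitrile lowers the barrier by 0.1 kcal/mol in the conductor-like model and lowers it by 0.9 kcal/mol in SMD: the first counts as about the same as in the gas phase. Toluene leaves the barrier unchanged to the tenth of a kcal/mol in the conductor-like model and lowers it by 0.9 kcal/mol in SMD: the first counts as about the same as in the gas phase. In the conductor-like model the barrier comes out about the same in acetonitrile and in toluene: 0.1 kcal/mol apart.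

The charges are IAO charges. The labelled atoms are C1 and C2 of the triple bond, C3 of the carbene, and Cl5 and Cl6 on C3; the bonds that change at them are C3-C1, C3-C2, C1-C2, Cl5-C3 and C3-Cl6. At the transition state the labelled atoms bear 0.16 e less charge, signs aside, than at the reactant end of the path. Of every 100 steps computed alike whose labelled atoms bear over 0.10 e less charge, signs aside, at the transition state, acetonitrile in the conductor-like model lowers the barrier in 31, leaves it about the same in 35 and raises it in 34: this step is one of the 35 with about the same barrier; in SMD acetonitrile lowers this step's barrier.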